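In `COC(OC)[C:8]1=[C:5](OC)[CH2:2][S:3](=O)(=O)[CH2:1]1>>COC(OC)[C:8]([C:5](OC)=[CH2:2])=[CH2:1].O=[S:3]=O`, C1-S3 and C2-S3 have to break, and C1-C8 and C5-C2 each have to rise to a double bond. The step drawn here, read from left to right, is a cheletropic loss of sulfur dioxide from a 3-sulfolene to a diene.

The reactant `CO[C:5]1=[C:8](C(OC)OC)[CH2:1][S:3](=O)(=O)[CH2:2]1` is a ring of five atoms, running S3, C1, C8, C5, C2 and back to S3. The sulfur S3 is bonded to the two ring carbons C1 and C2 and carries two oxygens, each doubly bonded to it. C1 and C2 are methylene carbons, each with two hydrogens. The ring's one double bond joins C8 and C5, the two carbons that have no bond to sulfur. The two ends of that double bond bear different groups. C8 carries a dimethoxymethyl group, a carbon with one hydrogen and two methoxy groups on it. C5 carries a single methoxy group, attached through its oxygen. C1 is the neighbour of C8 and C2 is the neighbour of C5, so the two methylene carbons differ as well.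

S3 comes away with both of its oxygens as sulfur dioxide, `O=S=O`. C8-C5 drops to a single bond. The other product is the open-chain diene `[CH2:2]=[C:5](OC)[C:8](=[CH2:1])C(OC)OC`: the ring is gone, C1 and C2 are now methylene ends with no bond to sulfur, and the new double bonds are C1-C8 and C5-C2, linked through C8-C5. The dimethoxymethyl group and the methoxy group take no part in the bond changes.

The geometries come from B3LYP-D3(BJ)/def2-SVP; the barriers, electronic energies in the gas phase, count from the reactant at its lowest located minimum. -0.7 kcal/mol: by so much this step's barrier moves from B3LYP/def2-SVP, 18.2 kcal/mol, to B3LYP-D3(BJ)/def2-SVP, 17.5 kcal/mol. In its class, 477 steps computed alike, the same change comes to 0.0 kcal/mol in the median and to between -1.0 kcal/mol and +1.1 kcal/mol in eight of ten: this step lies inside that span. The class's median move, 0.0 kcal/mol, is small: what counts on a next step of this class computed alike is the allowance: the barrier at B3LYP/def2-SVP with the median added came within 1.1 kcal/mol of the barrier at B3LYP-D3(BJ)/def2-SVP in eight of ten or more of these steps. This step's own sum, 18.2 kcal/mol, misses its barrier at B3LYP-D3(BJ)/def2-SVP by 0.7 kcal/mol: within the allowance. On the same geometries the more reliable ωB97M-V/def2-TZVP gives this step a barrier of 31.9 kcal/mol.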